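The question is by which of four paths the allyl group of `[CH2:7]=[CH:6][CH2:10][O:2][c:13]1[cH:1][cH:11][cH:5][c:8](C2CC2)[cH:9]1` can move from oxygen to the ring, and how high each barrier is.

The oxygen O2 sits on ring carbon C13 and carries the allyl chain, with C10 bound to O2, C6 in the middle and C7 at the end. The cyclopropyl group sits on C8. C13 has two ring neighbours that bear hydrogen and can take the allyl end. C9 lies between C13 and C8, directly beside the carbon with the cyclopropyl group, and C1 lies on the other side of C13, across the ring from C8.

All four paths break O2-C10 and join C7 to the ring. In each of them C13-O2 rises to a double bond, C10-C6 rises to a double bond and C6-C7 drops to a single bond. The fork has two branches. Path 3 and path 4 form C9-C7 and give `[CH2:10]=[CH:6][CH2:7][C@H:9]1[C:13](=[O:2])[CH:1]=[CH:11][CH:5]=[C:8]1C1CC1`, with the allyl group next to the carbon that holds the cyclopropyl group. Path 1 and path 2 form C1-C7 and give `C=CC[C@H]1C=CC(C2CC2)=CC1=O`, with the allyl group across the ring from that carbon. Each branch then splits by name. Path 1 and path 3 pass through a chair, and path 2 and path 4 pass through a boat, each with a ring of six atoms at the transition state.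

The forecaster reasoned that the shape would count for the most. A chair should keep the forming and breaking bonds staggered, and a boat should impose eclipsing at either ring carbon. Within one shape, attack at C1 should be easier than attack at C9. The cyclopropyl group beside C9 should hinder the approaching allyl end. The forecaster judged that this second gap would be the smaller one, and that the chair at C9 would still come in below the boat at C1.

What follows is electronic energy at ωB97M-V/def2-TZVP on geometries from B3LYP-D3(BJ)/def2-SVP in the gas phase wherever nothing else is named, with each barrier counted from the reactant at its lowest located minimum. For the sequence of the four barriers, the blind forecast that the barriers would rise in the order path 1, path 3, path 2 and path 4 holds as far as the calculation tells them apart: in rising order of the barrier in electronic energy above the reactant at its lowest located minimum at ωB97M-V/def2-TZVP//B3LYP-D3(BJ)/def2-SVP in the gas phase: path 3, 39.5 kcal/mol, and path 1, 39.8 kcal/mol, about the same; path 4, 44.5 kcal/mol, and path 2, 44.8 kcal/mol, about the same.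

Between the two chairs, the barrier in electronic energy above the reactant at its lowest located minimum at ωB97M-V/def2-TZVP//B3LYP-D3(BJ)/def2-SVP in the gas phase of path 1 and that of path 3 lie 0.3 kcal/mol apart, which counts as about the same. Path 3 and path 1 lie too close to name a winner. Path 3 and path 4 both form C9-C7 and differ in shape, and the barrier in electronic energy above the reactant at its lowest located minimum at ωB97M-V/def2-TZVP//B3LYP-D3(BJ)/def2-SVP in the gas phase of path 3 lies 5.0 kcal/mol below that of path 4. Over all four paths the barriers span a range of 5.3 kcal/mol between the lowest and the highest value of the barrier in electronic energy above the reactant at its lowest located minimum at ωB97M-V/def2-TZVP//B3LYP-D3(BJ)/def2-SVP in the gas phase in the series. Each path ends at one of the two products, and in rising order of the reaction energy in electronic energy between the separate, relaxed molecules of the two sides at ωB97M-V/def2-TZVP//B3LYP-D3(BJ)/def2-SVP in the gas phase: path 1, 7.9 kcal/mol, and path 2, 7.9 kcal/mol, about the same; path 3, 9.6 kcal/mol, and path 4, 9.6 kcal/mol, about the same.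

Next come the transition states themselves, and the bond orders are of Wiberg's kind, in the IAO basis and the charges are IAO charges, at B3LYP-D3(BJ)/def2-SVP. The transition state is central in all four paths. In the boat at C9, C9-C7 has covered 36% of the way to its product bond order at the transition state of path 4, and O2-C10 has covered 72% of the way to its product bond order. In the boat at C1, C1-C7 has covered 36% of the way to its product bond order at the transition state of path 2, and O2-C10 has covered 73% of the way to its product bond order. In the chair at C9, C9-C7 has covered 40% of the way to its product bond order at the transition state of path 3, and O2-C10 has covered 68% of the way to its product bond order. In the chair at C1, C1-C7 has covered 39% of the way to its product bond order at the transition state of path 1, and O2-C10 has covered 68% of the way to its product bond order.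

Set against each other, the two changing bonds of each path read alike in their order. At the transition state of path 4, O2-C10 is further along than C9-C7, and O2-C10 is further along than C1-C7 at the transition state of path 2. Likewise, O2-C10 is further along than C9-C7 at the transition state of path 3, and O2-C10 is further along than C1-C7 at the transition state of path 1.

The oxygen comes next. The two boats show O2 with a charge of -0.46 e at the transition state of path 4 and O2 with a charge of -0.46 e at the transition state of path 2. The two chairs show O2 with a charge of -0.45 e at the transition state of path 3 and O2 with a charge of -0.45 e at the transition state of path 1.

One further set of barriers belongs beside these. The boat at C9 shows a 37.4 kcal/mol barrier in electronic energy above the reactant at its lowest located minimum at B3LYP-D3(BJ)/def2-SVP in the gas phase on path 4. The boat at C1 shows a 37.8 kcal/mol barrier in electronic energy above the reactant at its lowest located minimum at B3LYP-D3(BJ)/def2-SVP in the gas phase on path 2. The chair at C9 comes to a 33.7 kcal/mol barrier in electronic energy above the reactant at its lowest located minimum at B3LYP-D3(BJ)/def2-SVP in the gas phase on path 3. The chair at C1 comes to a 34.1 kcal/mol barrier in electronic energy above the reactant at its lowest located minimum at B3LYP-D3(BJ)/def2-SVP in the gas phase on path 1.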